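At the reactant end of the path, where no bond has started to change, the molecule is `c1ccc(Oc2cc[c:5]([N+:7]#[C-:8])cc2)cc1`. The whole step, with labels on the reacting atoms, is `c1ccc(Oc2cc[c:5]([N+:7]#[C-:8])cc2)cc1>>c1ccc(Oc2cc[c:5]([C:8]#[N:7])cc2)cc1`. The step drawn here, read from left to right, is a rearrangement of an isocyanide to a nitrile.

In the reactant, C5 is a carbon of a benzene ring, and it carries the isocyano group through N7. That group has two atoms. N7 is bonded to C5 and, by a triple bond, to C8, and C8 is the terminal atom, bonded to N7 alone. As drawn, N7 bears a formal positive charge and C8 a formal negative charge. These are the only formal charges in the molecule, and they cancel, leaving it neutral overall.

Next to C5 on either side stands a ring carbon that bears a hydrogen atom, and neither of these two neighbours carries a substituent. The ring carbon para to C5 carries an oxygen atom. That oxygen links the ring to an unsubstituted phenyl group. The molecule therefore has two benzene rings, each of six atoms, joined through one oxygen atom.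

At the product end stands `c1ccc(Oc2cc[c:5]([C:8]#[N:7])cc2)cc1`. Here C5 carries the cyano group through C8, and N7 is the terminal atom, bonded to C8 alone. The triple bond between the two atoms is drawn on both sides of the reaction, and the product as drawn has no formal charges.

Two bonds change in this step, and both of them involve C5. C5-C8 forms. C5-N7 breaks. The two atoms of the group thus exchange their places on the ring carbon, and C5 is the one atom that is bonded to each of them in turn. The bonds of the phenyl group, the oxygen bridge and the ring hydrogens are drawn alike at both ends, and the para oxygen keeps its position relative to C5. The path of this step was followed from the saddle point down to both of these structures.

Counted from the minimum at the reactant end of the path, the energies are electronic, at B3LYP-D3(BJ)/def2-SVP in the gas phase; how far a bond has come is measured by the share made of its change in Wiberg bond order from end to end of the path. 41.6 kcal/mol up to the saddle point, -19.9 kcal/mol from end to end of the path. The saddle point in numbers: C5-C8 1.62 Å (bond order 0.72) and C5-N7 1.81 Å (bond order 0.43). There the two forming and breaking bonds have come 63% of their way on the mean; in its class, 195 steps computed alike, the median is 61% and eight of ten lie between 53% and 62%: this step lies at the upper edge of that span, within a point of its end. Over 87 classes computed alike the classes' saddle points lie at a median of 27% in the most downhill third of the classes, by their median reaction energies (-107.9 kcal/mol to -31.5 kcal/mol), of 39% in the middle third and of 51% in the third at the uphill end (-9.5 kcal/mol to +39.7 kcal/mol); this step's class, at -19.3 kcal/mol, stands in the middle third; for related steps textbooks know this direction, the more downhill the earlier the saddle point, as the Hammond postulate. In this step's class the bonds have come within 8 points of the class's median in eight of ten or more of the steps: so much to allow for on a next step of the class.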